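Question: for `[H]/[N:6]=[N+:9](/C(N)=[C-:3]/C)[CH2:1]C>>[H]/[N:6]=[N:9]/C(N)=[C:3](/C)[CH2:1]C`, with C1-C3 to be made and C1-N9 to be broken, how high is the barrier, and how far does it depend on the method of calculation?

This step is classed by the bonds that change in it: a carbon-carbon bond forms and a carbon-nitrogen bond breaks; the other members are steps that start from one molecule, taken from a public data set and computed anew, that share this pattern. The sorting looks at the changing bonds and at which of them share an atom, at nothing beyond in the molecule; the members hold up to 10 non-hydrogen atoms.

The reactant `[H]/[N:6]=[N+:9]([CH2:1]C)/C(N)=[C-:3]/C` is a neutral molecule with two formal charges, plus on N9 and minus on C3. N9 has three neighbours: N6, joined by a double bond and carrying one hydrogen; C1; and an unlabelled carbon that carries an amino group. That carbon is double-bonded to C3, so one atom stands between N9 and C3. C3 carries a methyl group and nothing else beyond that double bond. C1 is the methylene carbon of an ethyl group, and it is the atom that changes partner: the ethyl group leaves N9 and arrives at C3. New in the product `[H]/[N:6]=[N:9]/C(N)=[C:3](/C)[CH2:1]C` is the C1-C3 bond: C3 now bears the ethyl group in addition to its methyl group and is formally uncharged, and N9, also uncharged, is bonded to two atoms, N6 and the amino-bearing carbon.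

Electronic energies in the gas phase, barriers from the minimum at the reactant end of the path; both levels on geometries from B3LYP-D3(BJ)/def2-SVP. At M06-2X/def2-TZVP this step's barrier is 39.9 kcal/mol, at ωB97M-V/def2-TZVP 39.0 kcal/mol: a move by -0.9 kcal/mol. For that change the class's median is -0.4 kcal/mol over 155 steps computed alike; eight of ten lie between -1.3 kcal/mol and +1.2 kcal/mol; this step lies inside that span. The class's median move is small, -0.4 kcal/mol, so it is the allowance that counts; for a next step of this class computed alike, add the class's median to its barrier at M06-2X/def2-TZVP and allow 1.6 kcal/mol either way for the barrier at ωB97M-V/def2-TZVP: it held in eight of ten or more of these steps. With nothing added this step's barriers at M06-2X/def2-TZVP and at ωB97M-V/def2-TZVP lie 0.9 kcal/mol apart; with the median added the sum reads 39.5 kcal/mol and misses by 0.5 kcal/mol: within the allowance. This step is one of the 155 steps counted.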